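What stands at the reactant end, where all bonds are still as drawn? The molecule is `OC[C@H]1C[C@H]1O`, and with labels on the reacting atoms it is `OC[C@H]1C[C@H:7]1[OH:6]`. It has a ring of three carbon atoms. One ring carbon carries a hydroxymethyl group. Another, C7, carries the hydrogen H7 and the oxygen O6, and O6 in turn carries the hydrogen H6. The products are `[H][H]` and `O=C1C[C@@H]1CO`.

Which bonds have to change to get there? Reading the two sides against each other, C7-H7 breaks and O6-H6 breaks. H7-H6 forms. C7-O6 rises to a double bond. The hydroxymethyl group and the carbon ring are drawn alike on both sides. The four reacting atoms, C7, H7, H6 and O6, form a ring of four atoms at the transition state.

That leaves several things open, and a sceptic wants each one settled by a number. Does the path run through an intermediate? Where on the path does the transition state lie? How do the three bonds to hydrogen stand at that place? How high is the barrier?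

On the course of the path, the path runs in one stage.

Before any number can be weighed, its meaning has to be fixed. For the energies, barriers are counted from the minimum at the reactant end of the path; unless something else is named they are given in electronic energy, in the gas phase, at B3LYP-D3(BJ)/def2-SVP. For the bonds, the bond orders are of Wiberg's kind, in the IAO basis and the charges are IAO charges.

Now to the climb itself. The thing to look at is the distance between the two hydrogens, set against the two bonds that still hold them. In the calculation, 24% into the stretch of the path in which the bonds change, the electronic energy at B3LYP-D3(BJ)/def2-SVP in the gas phase stands at 78.2 kcal/mol above the minimum at the reactant end of the path; H7-H6 is 1.19 Å long (bond order 0.08), C7-H7 is 1.28 Å long (0.70), O6-H6 is 1.23 Å long (0.48).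

Where is the top? According to the computed path, the transition state lies at 43% of the stretch of the path in which the bonds change. As to its character, judged by how far the bond changes have come, the transition state is central.

How do the bonds compare at that place? For the carbon side, at the transition state, C7-H7 is further along than H7-H6. For the oxygen side, at the transition state, H7-H6 is less advanced than O6-H6.

A comparison at one place is thin evidence, and a sceptic asks for each bond's own mark along the path. For the bond at oxygen, O6-H6 reaches half of its change at 27% of the stretch of the path in which the bonds change. For the bond at carbon, C7-H7 reaches half of its change at 38% of that stretch. For the bond between the hydrogens, H7-H6 reaches half of its change at 56% of that stretch.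

What does the saddle cost? The calculation gives a 93.3 kcal/mol barrier in electronic energy above the minimum at the reactant end of the path at B3LYP-D3(BJ)/def2-SVP in the gas phase. Does a second method on the same geometry tell something else? It yields a 95.8 kcal/mol barrier in electronic energy above the minimum at the reactant end of the path at ωB97M-V/def2-TZVP//B3LYP-D3(BJ)/def2-SVP in the gas phase.

What remains is the product side of the top. The things to check there are whether H7 and H6 still have any hold on C7 and O6, and how close the two hydrogens stand to each other. On that side, 74% into the stretch of the path in which the bonds change, the electronic energy at B3LYP-D3(BJ)/def2-SVP in the gas phase stands at 73.1 kcal/mol above the minimum at the reactant end of the path; H7-H6 is 0.78 Å long (bond order 0.71), C7-H7 is 1.70 Å long (0.09), O6-H6 is 1.79 Å long (0.00).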